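`C/[N:8]=[N+:7](\C)[N-:1]C(=O)C(F)(F)F.CCOC(=O)[C:2]#[CH:6]`

Which groups sit at the reacting atoms? Methyl groups sit on N8 and on N7, a trifluoroacetyl group sits on N1, an ethyl ester sits on C2 and a single hydrogen sits on C6, in the reaction `C/[N:8]=[N+:7](\C)[N-:1]C(=O)C(F)(F)F.CCOC(=O)[C:2]#[CH:6]>>CCOC(=O)[C:2]1=[CH:6][N:1](C(=O)C(F)(F)F)[N:7](C)[N:8]1C`. The step drawn here, read from left to right, is a 1,3-dipolar cycloaddition of an azimine to an alkyne.

What are the two molecules? The azimine `C/[N:8]=[N+:7](\C)[N-:1]C(=O)C(F)(F)F` is an open chain of three nitrogen atoms, N8, N7 and N1. As drawn, N8 and N7 share a double bond, N7 and N1 share a single bond, N7 carries the formal positive charge and N1 the formal negative charge. The trifluoroacetyl group is bound to N1 through its carbonyl carbon. The other partner, `[CH:6]#[C:2]C(=O)OCC`, is a terminal alkyne: C2 and C6 share a triple bond, and C2 is bound directly to the carbonyl carbon of the ester.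

Which bonds must change? Two bonds form: N8-C2 joins the methyl-bearing end of the nitrogen chain to the ester-bearing alkyne carbon, and N1-C6 joins the trifluoroacetyl-bearing end to the alkyne carbon with the hydrogen. N8-N7 drops to a single bond, and C2-C6 drops to a double bond. N7-N1 is drawn as a single bond on both sides. In the calculation, the reacting atoms form a ring of five atoms at the saddle point.

What is new in the product? The molecule `CCOC(=O)[C:2]1=[CH:6][N:1](C(=O)C(F)(F)F)[N:7](C)[N:8]1C` holds a five-membered ring of three nitrogens and two carbons, closed by the new bonds to C2 and C6. C2 now bears the ester and N8, C6 bears its hydrogen and N1, and no atom carries a formal charge.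

Gas phase, electronic energies, barriers from the complex of the two partners; the geometries come from B3LYP-D3(BJ)/def2-SVP. Counted from the separated molecules this step's barrier at B3LYP-D3(BJ)/def2-SVP is 1.1 kcal/mol: the two first bind to a complex 13.9 kcal/mol below them, and it is from that complex that the climb to the saddle point starts; so the barriers here count from it. The depth of the complex is no sharp number here: in a double-zeta basis close partners borrow each other's basis functions, and that lowers both the complex and the transition state by a few kcal/mol against the separated molecules.

This step's barrier is 15.0 kcal/mol at B3LYP-D3(BJ)/def2-SVP and 16.3 kcal/mol at B3LYP-D3(BJ)/def2-TZVP: it moves by +1.3 kcal/mol. Eight of ten of the 304 steps of its class computed alike show a move between +1.6 kcal/mol and +2.8 kcal/mol, with a median of +2.2 kcal/mol: this step lies under the lower end of that span. The barrier at B3LYP-D3(BJ)/def2-SVP with the class's median added came within 0.6 kcal/mol of the barrier at B3LYP-D3(BJ)/def2-TZVP in eight of ten or more of these steps: allow for as much on a next step of the class. This step's own sum, 17.2 kcal/mol, misses its barrier at B3LYP-D3(BJ)/def2-TZVP by 0.9 kcal/mol: more than the allowance; with nothing added the two barriers lie 1.3 kcal/mol apart; this step is one of the 304 steps counted.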